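`C[C:5](=[S:8])[O:9][c:6]1ccccc1Oc1ccccc1>>C[C:5]([S:8][c:6]1ccccc1Oc1ccccc1)=[O:9]`

`CCOc1cccc[c:6]1[O:9][C:5](C)=[S:8]>>CCOc1cccc[c:6]1[S:8][C:5](C)=[O:9]`

Each of the two reactions drawn here, read from left to right, is a 1,3 shift of an aryl group from oxygen to sulfur in O-aryl thiono compounds.

The single change between the two structures is one ring substituent: a phenoxy group in the phenoxy member, an ethoxy group in the ethoxy member. Each reactant is a thiono ester of acetic acid. C5 carries a methyl group, a double bond to S8 and a single bond to O9, and O9 links C5 to C6 of a benzene ring. The varied group stands on the ring carbon next to C6, ortho to the reacting site, and is attached through its own oxygen. That ring carbon neither gains nor loses a bond in the drawn reaction. In the phenoxy member the oxygen of the group carries a second benzene ring, which bears no further substituent; in the ethoxy member it carries an ethyl chain. The bond changes are the same in both reactions. C6-S8 forms and C6-O9 breaks, and the aryl ring passes from oxygen to sulfur. C5-S8 drops to a single bond and O9-C5 rises to a double bond. The methyl group on C5 keeps its place. Each product is a thiol ester of acetic acid, in which S8 links the acetyl carbon C5 to C6 and the varied group stands ortho to sulfur.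

The level and the medium stay the same throughout: B3LYP-D3(BJ)/def2-SVP, in the gas phase; the geometries come from B3LYP-D3(BJ)/def2-SVP for both kinds of energy, the harmonic frequencies from the same level; at 1.0 kcal/mol or less a gap counts as too close to call; a barrier means, for both members, the height above the reactant at its lowest located minimum; for the free energies every molecule counts as an ideal gas at 1 atm and 298.15 K.

In electronic energy the calculation gives 41.9 kcal/mol for the phenoxy member and 44.1 kcal/mol for the ethoxy member, a gap of 2.2 kcal/mol with the phenoxy member as the lower.

The phenoxy member's barrier stands at 40.4 kcal/mol and the ethoxy member's at 42.5 kcal/mol in free energy; between the two lies a gap of 2.1 kcal/mol, the phenoxy member being the lower.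

From electronic energy to free energy the phenoxy member's barrier moves by -1.5 kcal/mol and the ethoxy member's by -1.6 kcal/mol; the gap, the ethoxy member's barrier less the phenoxy member's, goes from +2.2 kcal/mol to +2.1 kcal/mol: a move of 0.1 kcal/mol.

Over 160 counted pairs, made of 145 reactions of this class, by size, the median move is 1.4 kcal/mol for a barrier and 0.3 kcal/mol for a gap, and eight gaps of ten move by 0.5 kcal/mol or less; the order that is called in electronic energy, in 41 pairs, stands in free energy in 29, is turned round in none and is too close to call in 12; this pair is among those counted.

With a further pair of the class in view, carry the gap over from electronic energy to free energy unchanged and allow 0.5 kcal/mol, which covers eight cases of ten; against a gap's 0.3 kcal/mol, a barrier's own median move is 1.4 kcal/mol: twice as much or more; these numbers leave aside how near the harmonic treatment comes to the truth.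

With 0.1 kcal/mol, the move of this pair's gap lies within the allowance of 0.5 kcal/mol; and the order stands: the lower barrier is the phenoxy member's in electronic energy and in free energy.

How often such an estimate holds was counted on some computed cases of the class; for further cases it may hold less often.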